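The bonds to be made and broken stand in the labelled reaction `FC(F)(F)c1cccc([C:1]2=[CH:3][CH2:6]O[CH2:4]2)c1>>FC(F)(F)c1cccc(-[c:1]2[cH:3][cH:6]o[cH:4]2)c1.[H][H]`: H6-H4 forms, while H6-C6 and C4-H4 break. As drawn, from left to right, this step is a loss of dihydrogen from a five-membered ring (a 1,4-elimination across the ring). The reactant `FC(F)(F)c1cccc([C:1]2=[CH:3][CH2:6]O[CH2:4]2)c1` is a dihydrofuran, a five-membered ring of one oxygen and four carbons, C1, C3, C6 and C4, with its one double bond between C1 and C3. C1 carries the aryl substituent and no hydrogen, and C3 carries one hydrogen. The aryl substituent is a phenyl ring with a trifluoromethyl group meta to the point of attachment. C6 and C4 are the two saturated ring carbons, and the ring oxygen stands between them. C6 is bonded to C3 and bears H6 and a second hydrogen. C4 is bonded to C1 and bears H4 and a second hydrogen. The two hydrogens that depart therefore sit on different ring carbons, one on each side of the oxygen, and neither comes from C1 or C3. H6 and H4 leave the ring as dihydrogen, `[H][H]`. C6-C3 rises to a double bond, C1-C4 rises to a double bond, and C3-C1 drops to a single bond. The product `FC(F)(F)c1cccc(-[c:1]2[cH:3][cH:6]o[cH:4]2)c1` is a furan: its ring now holds two double bonds, and C6 and C4 each bear one hydrogen. The bonds from the ring oxygen to C6 and C4, the bond from C1 to the aryl ring and the hydrogen on C3 are present on both sides of the reaction. Both barriers count from the reactant at its lowest located minimum, at B3LYP-D3(BJ)/def2-SVP in the gas phase, with geometries and harmonic frequencies of that level; in this class one molecule passes through the saddle point. The energy that vibrations keep at absolute zero, the zero-point energy, differs between starting point and saddle point: that difference is added. The barrier goes from 51.4 kcal/mol in electronic energy to 46.9 kcal/mol with zero-point energy: by -4.5 kcal/mol. In the 159 reactions counted for this class the median correction is -4.6 kcal/mol, four in five from -5.1 kcal/mol to -4.5 kcal/mol. A margin of 0.5 kcal/mol around the electronic barrier less 4.6 kcal/mol took in at least four in five of these reactions: keep it for a further reaction. Here: 51.4 kcal/mol less 4.6 kcal/mol leaves 46.8 kcal/mol, against 46.9 kcal/mol computed: 0.1 kcal/mol apart, inside the margin.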